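Let us start with what stands on the reacting atoms. In `C/[N+:7]([CH2-:4])=[CH:6]\C#N` the positively charged N7 carries a methyl group and sits between two carbons: C4, a bare methylene end with the formal negative charge, and C6, which bears a cyano group. In `CO[C:3](C)=[CH2:9]` the double bond C3-C9 has a methoxy group and a methyl group on C3, while C9 is an unsubstituted methylene end. In the product `CO[C@:3]1(C)[C@@H:6](C#N)[N:7](C)[CH2:4][CH2:9]1` C6-C3 is a new bond and C4-C9 is a new bond, so a five-membered ring closes, and the substituted ends have met each other. C3-C9 drops to a single bond, and so does N7-C6. The saddle point that we located has the endo shape, and its geometry, like those of the minima, belongs to B3LYP-D3(BJ)/def2-SVP. Endo and exo go by the alkene's methyl group here, and not by its ether group.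

Now we keep these geometries and ask: how high is the barrier, and what does each of the other levels do to it? A convention before any energy: barriers are counted from the separated molecules; unless something else is named they are given in electronic energy, in the gas phase, at B3LYP-D3(BJ)/def2-SVP.

We take the shifts one level after another. Set against B3LYP-D3(BJ)/def2-SVP, M06-2X/def2-TZVP//B3LYP-D3(BJ)/def2-SVP raises the barrier, counted from the separated molecules, by 4.5 kcal/mol, both in electronic energy in the gas phase. Set against B3LYP-D3(BJ)/def2-SVP, PBE0-D3(BJ)/def2-TZVP//B3LYP-D3(BJ)/def2-SVP raises the barrier, counted from the separated molecules, by 2.3 kcal/mol, both in electronic energy in the gas phase. Next on the board, set against B3LYP-D3(BJ)/def2-SVP, ωB97M-V/def2-TZVP//B3LYP-D3(BJ)/def2-SVP raises the barrier, counted from the separated molecules, by 4.4 kcal/mol, both in electronic energy in the gas phase. Then come the two levels that share a name up to the basis set. Set against B3LYP-D3(BJ)/def2-SVP, ωB97X-D/def2-SVP//B3LYP-D3(BJ)/def2-SVP raises the barrier, counted from the separated molecules, by 1.9 kcal/mol, both in electronic energy in the gas phase. Set against B3LYP-D3(BJ)/def2-SVP, ωB97X-D/def2-TZVP//B3LYP-D3(BJ)/def2-SVP raises the barrier, counted from the separated molecules, by 5.1 kcal/mol, both in electronic energy in the gas phase.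

And the barriers themselves, which we write in one row under the drawing? In the calculation, on the geometries optimised at B3LYP-D3(BJ)/def2-SVP, the saddle point's and those of the minima on both sides, the barrier in electronic energy above the separated molecules in the gas phase comes to 2.8 kcal/mol at B3LYP-D3(BJ)/def2-SVP, 7.3 kcal/mol at M06-2X/def2-TZVP, 5.1 kcal/mol at PBE0-D3(BJ)/def2-TZVP, 7.3 kcal/mol at ωB97M-V/def2-TZVP, 4.8 kcal/mol at ωB97X-D/def2-SVP and 7.9 kcal/mol at ωB97X-D/def2-TZVP.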